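Notes on one ring closure, four members. Start with the drawn reactant of the ethyl member, `CC[C:8]#[N+:5][CH-:6][C:7](C)=[O:2]`: a chain running C8, N5, C6, C7, O2. C8 is triple-bonded to a positively charged N5, C6 carries the negative charge and one hydrogen, and C7 is a carbonyl carbon with a methyl group on it. The ethyl group sits on C8. The whole step with labels: `CC[C:8]#[N+:5][CH-:6][C:7](C)=[O:2]>>CC[c:8]1[n:5][cH:6][c:7](C)[o:2]1`.

The other three reactants are built on the same chain with the same labels: `C[C:7](=[O:2])[CH-:6][N+:5]#[C:8]C(F)(F)F`, `C[C:7](=[O:2])[CH-:6][N+:5]#[C:8]C(C)(C)C` and `C[C:7](=[O:2])[CH-:6][N+:5]#[C:8]C[Si](C)(C)C`. All four share one bond change as drawn: C8-O2 forms, and nothing breaks. C7-O2 drops to a single bond and C6-C7 gains double-bond character. C8-N5 stops being drawn as a triple bond. The drawn product is a five-membered ring holding one oxygen and one nitrogen, with the methyl group and the varied group each on a ring carbon. In that ring C8 stands between O2 and N5, and C7 between O2 and C6.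

What varies is the group on C8, the carbon that takes up the new bond. The variation sits directly on a reacting atom, and the methyl group on C7 is common to all four members. As drawn, the members fall into two pairs. Ethyl and (trimethylsilyl)methyl both put a methylene carbon on C8. That methylene carries a methyl group in one and a trimethylsilyl group in the other, with silicon two bonds away from C8. Tert-butyl and trifluoromethyl both put on C8 a carbon with no hydrogen, bearing three methyl groups in one and three fluorine atoms in the other.

Open questions: how high is the climb to ring closure in each member, do the two pairs stay together in the barrier order, and what moves along with the barrier?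

Convention for everything below: barriers are counted from the reactant at its lowest located minimum; unless something else is named they are given in electronic energy, in the gas phase, at ωB97M-V/def2-TZVP//B3LYP-D3(BJ)/def2-SVP.

For the four members, in rising order of the barrier in electronic energy above the reactant at its lowest located minimum at ωB97M-V/def2-TZVP//B3LYP-D3(BJ)/def2-SVP in the gas phase: the tert-butyl member, 0.3 kcal/mol, and the (trimethylsilyl)methyl member, 0.6 kcal/mol, and the ethyl member, 0.7 kcal/mol, about the same; the trifluoromethyl member, 3.9 kcal/mol. Across the series the calculation gives a range of 3.6 kcal/mol between the lowest and the highest value of the barrier in electronic energy above the reactant at its lowest located minimum at ωB97M-V/def2-TZVP//B3LYP-D3(BJ)/def2-SVP in the gas phase in the series. Beside it I keep a range of 2.6 kcal/mol between the lowest and the highest value of the barrier in electronic energy above the reactant at its lowest located minimum at B3LYP-D3(BJ)/def2-SVP in the gas phase in the series.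

Which other quantity shifts from member to member along with the barrier? Try the reaction energy to begin with.

In rising order of the reaction energy in electronic energy between the separate, relaxed molecules of the two sides at ωB97M-V/def2-TZVP//B3LYP-D3(BJ)/def2-SVP in the gas phase: the trifluoromethyl member, -49.8 kcal/mol; the ethyl member, -48.1 kcal/mol, and the tert-butyl member, -48.0 kcal/mol, about the same; the (trimethylsilyl)methyl member, -42.2 kcal/mol.

One more convention, needed from here on: by bond order is meant the Wiberg bond order in the IAO basis, by charge the IAO charge, at B3LYP-D3(BJ)/def2-SVP.

How far along the path does the saddle point stand? The transition state is early in all four members.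

At that point the two atoms of the new bond can be compared by charge. Start with the carbon that carries the varied group: in rising order of the charge on C8 at the transition state: the trifluoromethyl member, 0.02 e; the tert-butyl member, 0.14 e, and the ethyl member, 0.15 e, about the same; the (trimethylsilyl)methyl member, 0.21 e. Then its partner on the carbonyl side: in rising order of the charge on O2 at the transition state: the (trimethylsilyl)methyl member, -0.53 e; the tert-butyl member, -0.50 e, and the ethyl member, -0.49 e, about the same; the trifluoromethyl member, -0.41 e.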